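The ring of `C[c:8]1[n:4][n:2][cH:1][n:10][n:11]1` has six atoms, four of them nitrogen. Its carbon C8 carries a methyl group, and its carbon C1 carries a hydrogen. In `[CH2:5]=[CH:7]N(C)C` a dimethylamino group sits on C7, and C5 is a bare methylene end.

Which bonds change? C8-C7 and C1-C5 are the two new bonds. C7-C5 drops to a single bond, and N4-N2 and N11-N10 each rise to a double bond. The drawn product is the bridged `CN(C)[C@@H]1C[C@H]2N=N[C@]1(C)N=N2`. The step drawn here, read from left to right, is a Diels-Alder reaction of an azine with an alkene.

How high should the climb be? The forecaster reasoned that the orbital gap between the two partners was small. The barrier should therefore be low beside that of an ordinary cycloaddition of two neutral partners. The forecaster judged that the methyl group would raise the acceptor level slightly and add a little cost near C8. It expected a barrier above the very lowest on that account.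

How much energy should the step release? The forecaster reasoned that two new carbon-carbon sigma bonds would be paid for with the pi bond of the alkene and the ring stabilization of the azine. That stabilization should be weak in so nitrogen-rich a ring. Further costs would come from the bridgehead carbon bearing the methyl group and from the lost lone-pair conjugation of the amine nitrogen. The forecaster concluded that the step should be clearly exothermic.

Now the calculation. Barriers are counted from the separated molecules; unless something else is named they are given in electronic energy, in the gas phase, at ωB97M-V/def2-TZVP//B3LYP-D3(BJ)/def2-SVP. The saddle point comes out with a barrier of 10.9 kcal/mol in electronic energy above the separated molecules at ωB97M-V/def2-TZVP//B3LYP-D3(BJ)/def2-SVP in the gas phase. For the climb itself, the blind forecast of 11.0 kcal/mol for the barrier in electronic energy above the separated molecules at ωB97M-V/def2-TZVP//B3LYP-D3(BJ)/def2-SVP in the gas phase was 0.1 kcal/mol too high, which counts as a hit. The finished step comes with a -19.1 kcal/mol reaction energy in electronic energy between the separate, relaxed molecules of the two sides at ωB97M-V/def2-TZVP//B3LYP-D3(BJ)/def2-SVP in the gas phase. The blind forecast of -27.0 kcal/mol for the reaction energy in electronic energy between the separate, relaxed molecules of the two sides at ωB97M-V/def2-TZVP//B3LYP-D3(BJ)/def2-SVP in the gas phase was 7.9 kcal/mol too low.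

Does the count depend on where it starts? The calculation also has a barrier of 16.7 kcal/mol in electronic energy above the complex of the two partners at ωB97M-V/def2-TZVP//B3LYP-D3(BJ)/def2-SVP in the gas phase. The two zeros can also be set side by side at the level of the geometries. Counted from the complex of the two partners the barrier in electronic energy at B3LYP-D3(BJ)/def2-SVP in the gas phase is 8.8 kcal/mol higher than counted from the separated molecules. Keep basis-set superposition in mind: with a double-zeta basis, partners that sit close use each other's basis functions, so the complex and the saddle point both come out a few kcal/mol too low relative to the separated molecules.

Which level carries the count is the next question. What do other levels give for the same saddle point? On the geometries optimised at B3LYP-D3(BJ)/def2-SVP, the saddle point's and those of the minima on both sides, the barrier in electronic energy above the separated molecules in the gas phase comes to 3.6 kcal/mol at B3LYP-D3(BJ)/def2-SVP, 6.9 kcal/mol at M06-2X/6-311+G(d,p), 10.3 kcal/mol at ωB97X-D/def2-TZVP and 10.9 kcal/mol at ωB97M-V/def2-TZVP. Taken one at a time, going from B3LYP-D3(BJ)/def2-SVP to M06-2X/6-311+G(d,p)//B3LYP-D3(BJ)/def2-SVP, in electronic energy in the gas phase, raises the barrier, counted from the separated molecules, by 3.3 kcal/mol. Likewise, going from B3LYP-D3(BJ)/def2-SVP to ωB97X-D/def2-TZVP//B3LYP-D3(BJ)/def2-SVP, in electronic energy in the gas phase, raises the barrier, counted from the separated molecules, by 6.7 kcal/mol.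

What does a surrounding medium do to the barrier? Going from the gas phase to a conductor-like polarizable continuum model of acetonitrile at B3LYP-D3(BJ)/def2-SVP, in electronic energy, lowers the barrier, counted from the separated molecules, by 4.3 kcal/mol. Next, going from the gas phase to the SMD (solvation model based on density) continuum model of acetonitrile at B3LYP-D3(BJ)/def2-SVP, in electronic energy, lowers the barrier, counted from the separated molecules, by 3.0 kcal/mol. Further, going from the gas phase to a conductor-like polarizable continuum model of toluene at B3LYP-D3(BJ)/def2-SVP, in electronic energy, lowers the barrier, counted from the separated molecules, by 2.0 kcal/mol. Finally, going from the gas phase to the SMD (solvation model based on density) continuum model of toluene at B3LYP-D3(BJ)/def2-SVP, in electronic energy, moves the barrier, counted from the separated molecules, by 0.5 kcal/mol, which counts as about the same.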